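How high is the barrier for this beta-lactone to come apart, when I keep meeting several different numbers for it?

Start with the drawing: `C[C@@:8]1(c2ccco2)[CH2:9][O:2][C:3]1=O>>C[C:8](c1ccco1)=[C:3]=O.[CH2:9]=[O:2]`. On the left, a four-membered ring holds C8, C9, O2 and C3. C8 carries a methyl group and a furyl ring. C3 carries the carbonyl oxygen, and C9 is a methylene group between C8 and O2. Reading across the arrow, C8-C9 breaks and O2-C3 breaks, while C8-C3 rises to a double bond and C9-O2 rises to a double bond. As drawn, from left to right, this step is a [2+2] cycloreversion of a beta-lactone to a ketene and a carbonyl compound.

What could one foresee from that? The forecaster pictured a concerted but asynchronous passage. The forecaster thought the furyl group should help stabilise a cationic centre developing at C8, but that polarity is probably mistaken, since C8 is alpha to the carbonyl and would more usually take on enolate-like negative charge. The forecaster reasoned that charge separation would be expensive with no solvent to help. Trading two sigma bonds for two pi bonds should cost energy. The forecaster reasoned that formaldehyde would be a poor pi partner. It expected conjugation of the ketene with the furan to pay back only part of that cost. It expected the fragmentation to be uphill in electronic energy.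

Now for the numbers. Energies are given in electronic energy at ωB97M-V/def2-TZVP//B3LYP-D3(BJ)/def2-SVP in the gas phase, unless something else is named, and a barrier is counted from the reactant at its lowest located minimum. The calculation finds a barrier of 64.3 kcal/mol in electronic energy above the reactant at its lowest located minimum at ωB97M-V/def2-TZVP//B3LYP-D3(BJ)/def2-SVP in the gas phase. The blind forecast of 45.0 kcal/mol for the barrier in electronic energy above the reactant at its lowest located minimum at ωB97M-V/def2-TZVP//B3LYP-D3(BJ)/def2-SVP in the gas phase was 19.3 kcal/mol too low.

Your several numbers are different kinds of energy for one saddle point. First comes a barrier of 60.5 kcal/mol in electronic energy with zero-point energy above the reactant at its lowest located minimum at ωB97M-V/def2-TZVP//B3LYP-D3(BJ)/def2-SVP in the gas phase. The enthalpy of activation is the difference in enthalpy between the transition state and the reactant, the heat content the molecule must take up to reach the saddle point. The next rung is a barrier of 61.1 kcal/mol in enthalpy above the reactant at its lowest located minimum at ωB97M-V/def2-TZVP//B3LYP-D3(BJ)/def2-SVP in the gas phase. The rung after that is a barrier of 59.9 kcal/mol in free energy (harmonic, 1 atm) above the reactant at its lowest located minimum at ωB97M-V/def2-TZVP//B3LYP-D3(BJ)/def2-SVP in the gas phase. Going from electronic energy to free energy (harmonic, 1 atm) at B3LYP-D3(BJ)/def2-SVP in the gas phase lowers the barrier, counted from the reactant at its lowest located minimum, by 4.4 kcal/mol. A separate treatment of the soft vibrations gives a barrier of 59.8 kcal/mol in free energy (low modes after Grimme, 1 atm) above the reactant at its lowest located minimum at ωB97M-V/def2-TZVP//B3LYP-D3(BJ)/def2-SVP in the gas phase. Changing the standard state gives a barrier of 59.9 kcal/mol in free energy (harmonic, 1 M) above the reactant at its lowest located minimum at ωB97M-V/def2-TZVP//B3LYP-D3(BJ)/def2-SVP in the gas phase and a barrier of 59.8 kcal/mol in free energy (low modes after Grimme, 1 M) above the reactant at its lowest located minimum at ωB97M-V/def2-TZVP//B3LYP-D3(BJ)/def2-SVP in the gas phase.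

From where is the climb counted? So far every count has started at the reactant's lowest minimum. The path has a starting point of its own, the minimum at its reactant end. That start yields a barrier of 64.3 kcal/mol in electronic energy above the minimum at the reactant end of the path at ωB97M-V/def2-TZVP//B3LYP-D3(BJ)/def2-SVP in the gas phase.

Beyond the saddle point stand `CC(=C=O)c1ccco1` and `C=O`. The calculation arrives at a 35.2 kcal/mol reaction energy in electronic energy between the minima at the two ends of the path at ωB97M-V/def2-TZVP//B3LYP-D3(BJ)/def2-SVP in the gas phase. Beside it stands a 31.0 kcal/mol reaction energy in electronic energy between the minima at the two ends of the path at B3LYP-D3(BJ)/def2-SVP in the gas phase. A third value is a 37.3 kcal/mol reaction energy in electronic energy between the separate, relaxed molecules of the two sides at ωB97M-V/def2-TZVP//B3LYP-D3(BJ)/def2-SVP in the gas phase. The blind forecast of 22.0 kcal/mol for the reaction energy in electronic energy between the separate, relaxed molecules of the two sides at ωB97M-V/def2-TZVP//B3LYP-D3(BJ)/def2-SVP in the gas phase was 15.3 kcal/mol too low.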